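Which groups sit on the reacting atoms of `C/[CH:4]=[N+:7](/C)[CH2-:3].C[CH3:8]>>C[CH2:4][N:7](C)[CH2:3][CH2:8]C`? Sorted by what happens to the bonds, this step stands with steps that start from two molecules, from a public data set, recomputed alike, in which likewise a carbon-carbon bond forms, a carbon-hydrogen bond forms, a carbon-hydrogen bond breaks and a carbon-nitrogen double bond becomes a single bond. In the steps of one class the same bonds change and the same ones share an atom; the members have at most 10 non-hydrogen atoms. Start with `[CH2-:3]/[N+:7](C)=[CH:4]\C`. C4 carries a methyl group and one hydrogen, and a double bond joins it to N7. N7 carries a formal positive charge and a methyl group of its own, and its third neighbour is C3. What is C3? It is a methylene end with a formal negative charge, bonded to N7 alone. The partner, `C[CH3:8]`, is ethane. Its reacting carbon, C8, carries a methyl group and three hydrogens, and one of these hydrogens is H8. Which bonds change, then? The C8-H8 bond breaks, and H8 passes to C4, where the C4-H8 bond forms. C8 joins the methylene end in the new C3-C8 bond. C4-N7 drops to a single bond. At the saddle point the reacting atoms C3, C8, H8, C4 and N7 form a ring of five atoms. And what do you get? The product, `C[CH2:8][CH2:3][N:7](C)[CH2:4]C`, is a neutral tertiary amine in which N7 bears a methyl group, an ethyl group through C4 and a propyl group through C3.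

The geometries come from B3LYP-D3(BJ)/def2-SVP; the barriers, electronic energies in the gas phase, count from the separated molecules. -5.8 kcal/mol: by so much this step's barrier moves from B3LYP/def2-SVP, 40.9 kcal/mol, to B3LYP-D3(BJ)/def2-SVP, 35.1 kcal/mol. That move has a median of -5.6 kcal/mol in its class (78 steps computed alike) and runs from -7.5 kcal/mol to -4.2 kcal/mol in eight of ten: this step lies inside that span. For a next step of this class computed alike, add the class's median to its barrier at B3LYP/def2-SVP and allow 1.9 kcal/mol either way for the barrier at B3LYP-D3(BJ)/def2-SVP: eight of ten or more of the counted steps lay inside. Left as it stands, this step's 40.9 kcal/mol at B3LYP/def2-SVP lies 5.8 kcal/mol from its barrier at B3LYP-D3(BJ)/def2-SVP; the class's median added gives a sum of 35.3 kcal/mol, 0.2 kcal/mol away: within the allowance. This step is one of the 78 steps counted.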